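Look at what sits on the reacting carbons in this drawing: `C#[C:5][C:4](N)(N=C)[C-:8]=[NH2+:3]>>C#[C:5]/[C:8]([NH2:3])=[C:4](\N)N=C`. In this step, as in every member of its class, a carbon-carbon bond forms, a carbon-carbon bond breaks, a carbon-carbon single bond becomes a double bond and a carbon-nitrogen double bond becomes a single bond; the members are steps that start from one molecule, all from a public data set and recomputed here. The sorting looks at the changing bonds and at which of them share an atom, at nothing beyond in the molecule; the members hold up to 10 non-hydrogen atoms. C4 is a saturated carbon with four different groups on it: an ethynyl group attached through C5, an amino group, a methylene imine group attached through its nitrogen, and C8. C8 carries no hydrogen; its two neighbours are C4 and N3, and the drawing gives it a formal minus charge. N3 is double-bonded to C8, bears two hydrogens and has a formal plus charge, and the molecule as a whole is neutral. The ethynyl group is the one that changes carbon: C4-C5 breaks and the new bond C8-C5 forms. In the same step C8-N3 drops to a single bond and C4-C8 rises to a double bond. Three of the four labelled atoms form a ring at the saddle point, and the fourth lies outside it. In the product, `C#[C:5]/[C:8]([NH2:3])=[C:4](\N)N=C`, C8 bears the ethynyl group and N3 as an amino group, and C4 bears an amino group and the methylene imine group across the new double bond. As drawn, the ethynyl group and the amino group on C4 stand on the same side of that double bond, and neither formal charge remains. Gas phase, electronic energies, barriers from the minimum at the reactant end of the path; the geometries come from B3LYP-D3(BJ)/def2-SVP. From B3LYP-D3(BJ)/def2-SVP to ωB97M-V/def2-TZVP this step's barrier goes from 20.6 kcal/mol to 26.8 kcal/mol: by +6.2 kcal/mol. That move has a median of +3.5 kcal/mol in its class (137 steps computed alike) and runs from +1.8 kcal/mol to +5.4 kcal/mol in eight of ten: this step lies over the upper end of that span. In eight of ten or more of these steps the class's median, added to the barrier at B3LYP-D3(BJ)/def2-SVP, gave the barrier at ωB97M-V/def2-TZVP to within 1.9 kcal/mol: on a next step of the class computed alike allow for that much. Taken as it is, this step's barrier at B3LYP-D3(BJ)/def2-SVP misses the one at ωB97M-V/def2-TZVP by 6.2 kcal/mol; with the median added the sum reads 24.1 kcal/mol and misses by 2.7 kcal/mol: outside the allowance. This step is one of the 137 steps counted.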